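`C[O:6][C@:5](C)(O)/[CH:4]=[CH:7]\N`

On C5 of the reactant stand four groups: a methyl group, a hydroxyl group, a methoxy group bound through O6, and C4. C4 is double-bonded to C7, and C7 carries an amino group; each of these two carbons also bears one hydrogen. The reaction as drawn is `C[O:6][C@:5](C)(O)/[CH:4]=[CH:7]\N>>C[O:6][C@H:7](N)/[CH:4]=[C:5](\C)O`. On the right, O6 with its methyl group stands on C7, next to the amino group, while C5 keeps its methyl and hydroxyl groups and is double-bonded to C4. C5 is a stereocentre on the left as drawn; C7 is one on the right.

So the methoxy group moves from C5 to C7, the two ends of the three-carbon chain C5, C4, C7. C4 keeps its hydrogen and stays bonded to both neighbours. C7-O6 forms and C5-O6 breaks. C4-C7 drops to a single bond, and C5-C4 rises to a double bond. At the transition state the reacting atoms form a ring of four atoms: O6, C5, C4 and C7. Three matters are open: where along the path that transition state lies, how high the barrier is, and how the two bonds at O6 change relative to each other.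

For all that comes, energies are given in electronic energy at B3LYP-D3(BJ)/def2-SVP in the gas phase, unless something else is named, and a barrier is counted from the minimum at the reactant end of the path. The bond orders are of Wiberg's kind, in the IAO basis.

Where does the transition state lie? The transition state lies at 60% of the stretch of the path in which the bonds change. Judged by how far the bond changes have come, the transition state is central. The atom to look at there is O6, with its distances to C7 and C5: at 60% of the stretch of the path in which the bonds change the electronic energy at B3LYP-D3(BJ)/def2-SVP in the gas phase is 55.3 kcal/mol above the minimum at the reactant end of the path, with C7-O6 at 2.34 Å (bond order 0.22), C5-O6 at 2.42 Å (0.19).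

How high is that saddle point? The climb comes out as a barrier of 55.3 kcal/mol in electronic energy above the minimum at the reactant end of the path at B3LYP-D3(BJ)/def2-SVP in the gas phase, beside a barrier of 60.6 kcal/mol in electronic energy above the minimum at the reactant end of the path at ωB97M-V/def2-TZVP//B3LYP-D3(BJ)/def2-SVP in the gas phase.

Do C7-O6 and C5-O6 change together or one after the other? Along the path C7-O6 lags behind C5-O6. C5-O6 reaches half of its change at 26% of the stretch of the path in which the bonds change, and C7-O6 reaches half of its change at 76% of that stretch.

The bonds to look at now are C7-O6 and C5-O6: at 99% of the stretch of the path in which the bonds change the electronic energy at B3LYP-D3(BJ)/def2-SVP in the gas phase is 30.6 kcal/mol above the minimum at the reactant end of the path, with C7-O6 at 1.52 Å (bond order 0.82), C5-O6 at 2.59 Å (0.01). The point at 99% of that stretch is not the path's end: its energy stands 23.2 kcal/mol above the minimum at the product end of the path. The calculation gives a reaction energy of 7.4 kcal/mol in electronic energy between the minima at the two ends of the path at B3LYP-D3(BJ)/def2-SVP in the gas phase.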